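`Cl[C:6]#[N+:8][O-:4].CC(=O)[C:5]1=[CH:2]C(=O)C=CC1=O`

Chlorine stands on C6 of the nitrile oxide and an acetyl group stands on C5 of the quinone in `Cl[C:6]#[N+:8][O-:4].CC(=O)[C:5]1=[CH:2]C(=O)C=CC1=O>>CC(=O)[C@@:5]12C(=O)C=CC(=O)[C@@H:2]1[O:4][N:8]=[C:6]2Cl`. The step drawn here, read from left to right, is a 1,3-dipolar cycloaddition of a nitrile oxide to an alkene. In the nitrile oxide, C6 is triply bonded to N8, which carries a formal positive charge, and N8 is singly bonded to O4, which carries a formal negative charge. The other partner is a para-benzoquinone: a six-membered carbon ring with two ketone carbonyl groups opposite each other and two carbon-carbon double bonds, one of them C5-C2. C5 is bonded to the acetyl carbonyl carbon and to one ring carbonyl carbon, and it has no hydrogen. C2 carries one hydrogen and is bonded to the other ring carbonyl carbon. The product is a neutral bicyclic molecule in which a five-membered isoxazoline ring shares the C5-C2 edge with the six-membered ring. Two bonds are new on this side: C6-C5 joins the chlorine-bearing carbon to the acetyl-bearing carbon, and O4-C2 joins the oxygen to the hydrogen-bearing ring carbon. C5-C2 drops to a single bond. C6-N8, triple on the left, is drawn double on the right. C5 has four carbon neighbours in the product: the acetyl carbonyl carbon, a ring carbonyl carbon, C2 and C6. C2 has O4, C5, a ring carbonyl carbon and its hydrogen, and both atoms are drawn as stereocentres.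

The geometries come from B3LYP-D3(BJ)/def2-SVP and stay the same at both levels; electronic energies in the gas phase are used throughout; by reaction energy is meant the difference between the separate, relaxed molecules of the two sides. The reaction energy of this step is -45.2 kcal/mol at M06-2X/def2-TZVP, -50.3 kcal/mol at ωB97M-V/def2-TZVP; the shift is -5.1 kcal/mol. Over 1,539 counted steps of this class, shifts run from -5.1 kcal/mol to -3.3 kcal/mol in eight cases of ten, with a median of -4.3 kcal/mol; among those counted, this step lies at the lower end of that span. On a further step of the class, its reaction energy at M06-2X/def2-TZVP less 4.3 kcal/mol stands for the one at ωB97M-V/def2-TZVP, with a margin of 1.0 kcal/mol (how far the span above reaches from its median); that margin is on the change of level alone. Worked on this step, -45.2 kcal/mol less 4.3 kcal/mol makes -49.5 kcal/mol; the calculation at ωB97M-V/def2-TZVP has -50.3 kcal/mol, a gap of 0.8 kcal/mol, inside the margin.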